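`[H]/N=[N:5]/[N:6]1C[C:7]1(C)[CH2:8]C`

Three bonds have to change as drawn: C8-N5 forms, C7-C8 breaks, and N6-N5 breaks. The reaction is `[H]/N=[N:5]/[N:6]1C[C:7]1(C)[CH2:8]C>>C[C:7]1=[N:6]C1.[H]/N=[N:5]/[CH2:8]C`. What do the structures say about the atoms involved? In the reactant `[H]/N=[N:5]/[N:6]1C[C:7]1(C)[CH2:8]C`, N6 and C7 are neighbours in a three-membered ring. N6 carries the diazene chain through N5, and C7 carries a methyl group and the ethyl group whose methylene carbon is C8. In the products, the ethyl group sits on N5 in `[H]/N=[N:5]/[CH2:8]C`, and the three-membered ring remains as `C[C:7]1=[N:6]C1`, where C7-N6 rises to a double bond. So the ethyl group and the diazene unit, held on adjacent ring atoms, leave joined to each other, and the four reacting atoms N5, N6, C7 and C8 form a ring of four at the saddle point.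

What must be known about that ring? To begin with, how far apart are its atoms? The calculation gives lengths of 2.30 Å for C8-N5 and 2.32 Å for C7-C8 and 2.02 Å for N6-N5 at the transition state.

Distances alone do not tell how much bonding is left, and a measure is needed: the bond orders are of Wiberg's kind, in the IAO basis and the charges are IAO charges, at B3LYP-D3(BJ)/def2-SVP on the data set's geometries. How much remains of the two breaking bonds? By this measure, the bond order of C7-C8 at the transition state, 0.34, and that of N6-N5, 0.38, are about the same. And what has the new bond reached? The calculation finds a C8-N5 bond order of 0.39 at the transition state. Does the ring bond respond to what its two atoms give up? It shows a C7-N6 bond order of 1.41.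

Raw bond orders need to be set against the change each bond has to make. On the breaking pair: C7-C8 has made 65% of its change in bond order, and N6-N5 has made 69% of its change in bond order. On the forming bond: C8-N5 has made 40% of its change in bond order. Comparing making with breaking, N6-N5 is further along than C8-N5 at the transition state. Which side does the saddle point look like? On the average, the three forming and breaking bonds have made 58% of their change in bond order on average at the transition state, and the transition state is central.

Is charge piled up on the carbon that changes partners? The calculation puts -0.26 e on C8 at the transition state, beside -0.30 e on N6.

Only now does the question of cost make sense, and a convention comes with it: what follows is electronic energy at B3LYP-D3/TZVP in the gas phase wherever nothing else is named, with each barrier counted from the reactant as the data set optimised it on its own. Bond orders and charges are ours, at B3LYP-D3(BJ)/def2-SVP on the geometries of the RGD1 data set; the energies are that set's own, at B3LYP-D3/TZVP; the set assigned the saddle point to this reaction with a trained classifier, and it reports no path followed from it at a DFT level. How high is the climb? The calculation gives a barrier in electronic energy at B3LYP-D3/TZVP in the gas phase (above the reactant as the data set optimised it on its own) that comes to 82.4 kcal/mol. How do the two sides compare? It gives a reaction energy of 21.9 kcal/mol in electronic energy at B3LYP-D3/TZVP in the gas phase (between the molecules of the two sides, each as the data set optimised it on its own). And what of the way back, from the two products? There the calculation gives a reverse barrier of 60.5 kcal/mol in electronic energy at B3LYP-D3/TZVP in the gas phase (above the separate products, each as the data set optimised it on its own).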